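`C/[CH:1]=[CH:9]/C.CC(C)[C:5](=[O:8])[O:3][OH:2]`

Start with the alkene: C1 and C9 are joined by the double bond, and each carries one methyl group and one hydrogen. On the peracid, C5 bears an isopropyl group, the carbonyl oxygen O8 and the single-bonded oxygen O3. O3 is tied to O2, and O2 carries H2. The reaction as drawn is `C/[CH:1]=[CH:9]/C.CC(C)[C:5](=[O:8])[O:3][OH:2]>>C[C@@H:1]1[C@@H:9](C)[O:2]1.CC(C)[C:5]([OH:8])=[O:3]`.

The step drawn here, read from left to right, is an epoxidation of an alkene by a peracid (the Prilezhaev reaction).

Reading across the arrow, O2 ends up on both alkene carbons: the C1-O2 and C9-O2 bonds form, and C1-C9 drops to a single bond. One product contains a three-membered ring made of two carbons and an oxygen. The O2-O3 bond breaks. H2 moves across to the carbonyl oxygen: the O2-H2 bond breaks and the H2-O8 bond forms. In the acid part, C5-O8 drops to a single bond and O3-C5 rises to a double bond.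

How high is the saddle point for all this? And when somebody quotes the barrier, which number do they mean? What happens to it when the kind of energy, the method or the surrounding medium changes?

For what comes next, unless the sentence names something else, read every energy as electronic energy at ωB97M-V/def2-TZVP on geometries from B3LYP-D3(BJ)/def2-SVP in the gas phase and every barrier as measured from the separated molecules. On that footing the saddle point stands at a barrier that comes to 21.5 kcal/mol in electronic energy above the separated molecules at ωB97M-V/def2-TZVP//B3LYP-D3(BJ)/def2-SVP in the gas phase.

Now I change only the kind of energy, one term at a time. Zero-point energy is the vibrational energy a molecule keeps even at absolute zero. With that term included, the saddle point sits at a barrier that comes to 21.4 kcal/mol in electronic energy with zero-point energy above the separated molecules at ωB97M-V/def2-TZVP//B3LYP-D3(BJ)/def2-SVP in the gas phase. Moving on to enthalpy, the calculation has a barrier that comes to 21.4 kcal/mol in enthalpy above the separated molecules at ωB97M-V/def2-TZVP//B3LYP-D3(BJ)/def2-SVP in the gas phase. Free energy comes next, and for the same saddle point the figure is a barrier that comes to 32.2 kcal/mol in free energy (harmonic, 1 atm) above the separated molecules at ωB97M-V/def2-TZVP//B3LYP-D3(BJ)/def2-SVP in the gas phase. Treating the low modes differently turns it into a barrier that comes to 33.3 kcal/mol in free energy (low modes after Grimme, 1 atm) above the separated molecules at ωB97M-V/def2-TZVP//B3LYP-D3(BJ)/def2-SVP in the gas phase. Going back to the harmonic treatment and changing the standard state gives a barrier that comes to 30.3 kcal/mol in free energy (harmonic, 1 M) above the separated molecules at ωB97M-V/def2-TZVP//B3LYP-D3(BJ)/def2-SVP in the gas phase. With both changes in place, the number I end on is a barrier that comes to 31.4 kcal/mol in free energy (low modes after Grimme, 1 M) above the separated molecules at ωB97M-V/def2-TZVP//B3LYP-D3(BJ)/def2-SVP in the gas phase. Going from electronic energy to free energy (low modes after Grimme, 1 M) at B3LYP-D3(BJ)/def2-SVP in the gas phase raises the barrier, counted from the separated molecules, by 9.9 kcal/mol.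

Now the method. The geometries stay put and only the energy calculation on them is swapped. On the geometries optimised at B3LYP-D3(BJ)/def2-SVP, the saddle point's and those of the minima on both sides, the barrier in electronic energy above the separated molecules in the gas phase comes to 10.2 kcal/mol at B3LYP-D3(BJ)/def2-SVP, 23.4 kcal/mol at M06-2X/6-311+G(d,p), 20.3 kcal/mol at ωB97X-D/def2-SVP and 21.5 kcal/mol at ωB97M-V/def2-TZVP. In electronic energy in the gas phase, the change from B3LYP-D3(BJ)/def2-SVP to M06-2X/6-311+G(d,p)//B3LYP-D3(BJ)/def2-SVP raises the barrier, counted from the separated molecules, by 13.2 kcal/mol. In electronic energy in the gas phase, the change from B3LYP-D3(BJ)/def2-SVP to ωB97X-D/def2-SVP//B3LYP-D3(BJ)/def2-SVP raises the barrier, counted from the separated molecules, by 10.1 kcal/mol.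

Last comes the surrounding medium, with a solvent model placed around the same step. The barrier, counted from the separated molecules, falls by 1.3 kcal/mol on the way from the gas phase into a conductor-like polarizable continuum model of toluene, at B3LYP-D3(BJ)/def2-SVP, in electronic energy, and the barrier, counted from the separated molecules, moves by 0.2 kcal/mol on the way from the gas phase into the SMD (solvation model based on density) continuum model of toluene, at B3LYP-D3(BJ)/def2-SVP, in electronic energy: the two values count as about the same. The barrier, counted from the separated molecules, falls by 2.6 kcal/mol on the way from the gas phase into a conductor-like polarizable continuum model of acetonitrile, at B3LYP-D3(BJ)/def2-SVP, in electronic energy, and the barrier, counted from the separated molecules, falls by 1.3 kcal/mol on the way from the gas phase into the SMD (solvation model based on density) continuum model of acetonitrile, at B3LYP-D3(BJ)/def2-SVP, in electronic energy.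

Where does the step lead? It ends in a -56.0 kcal/mol reaction energy in electronic energy between the minima at the two ends of the path at B3LYP-D3(BJ)/def2-SVP in the gas phase. It also shows a -55.9 kcal/mol reaction energy in electronic energy between the minima at the two ends of the path at ωB97M-V/def2-TZVP//B3LYP-D3(BJ)/def2-SVP in the gas phase.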